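Student: How does this azide add to this alkyne, and how high is the barrier on the way?

Tutor: Let us begin with the drawing, which holds everything we need at the start: `N#CC[N:2]=[N+:3]=[N-:5].C[Si](C)(C)CC[C:9]#[CH:1]>>C[Si](C)(C)CC[c:9]1[n:2](CC#N)[n:3][n:5][cH:1]1`. On the azide, N2 carries a methylene group, and that methylene carries the cyano group. N3 stands in the middle of the three nitrogens with the formal positive charge, and N5 stands at the open end with the formal negative charge. On the alkyne, C1 is the terminal carbon and bears its hydrogen. C9 bears a chain of two methylene groups, and that chain ends at the trimethylsilyl group.

As drawn, from left to right, this step is a 1,3-dipolar cycloaddition of an azide to an alkyne.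

Two bonds form as drawn: N2-C9 and N5-C1. The two molecules become one, with a five-membered ring of three nitrogens and two carbons. C9-C1, a triple bond in the alkyne, and N3-N5 are both bonds of that ring in the drawing. Each group stays on its atom in the drawn product: the hydrogen on C1, the chain on C9 and the methylene on N2.

Now we can walk along the path, starting from the reactant end and taking one question at a time. For all that comes, the level is B3LYP-D3(BJ)/def2-SVP in the gas phase, the energies are given in electronic energy and a barrier is counted from the complex of the two partners, unless something else is named. For the bonds, the bond orders are of Wiberg's kind, in the IAO basis and the charges are IAO charges.

Where on the path does the transition state lie? The transition state lies at 28% of the stretch of the path in which the bonds change. How high does it stand? The calculation gives a 17.6 kcal/mol barrier at B3LYP-D3(BJ)/def2-SVP in the gas phase, in electronic energy, above the complex of the two partners. Right beside it stands a 22.8 kcal/mol barrier at ωB97M-V/def2-TZVP//B3LYP-D3(BJ)/def2-SVP in the gas phase, in electronic energy, above the complex of the two partners. How far have the two forming bonds come at that point? At the transition state the two forming bonds stand, on average, at 22% of their change in bond order; under 40% counts as early and over 60% as late, so it is early; the per cent of the stretch measures something else, the place on the way. The path has a single stage.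

Now take the distance from N2 to C9 and the distance from N5 to C1. The point at 50% of the stretch of the path in which the bonds change has an electronic energy at B3LYP-D3(BJ)/def2-SVP in the gas phase of 9.1 kcal/mol above the complex of the two partners, with 2.10 Å for N2-C9 (bond order 0.48), 1.78 Å for N5-C1 (0.72).

Stay with the same atoms, N2 with C9 and N5 with C1, at the next point of the path. The point at 98% of that stretch has an energy of -55.6 kcal/mol, with 1.48 Å for N2-C9 (bond order 1.14), 1.38 Å for N5-C1 (1.29).

At 98% of that stretch the path is not yet at its end: the energy there lies 13.4 kcal/mol above the minimum at the product end of the path. The step comes with a reaction energy of -69.0 kcal/mol at B3LYP-D3(BJ)/def2-SVP in the gas phase, in electronic energy, between the minima at the two ends of the path.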